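`O=C1CC[N+:3](=[CH2:7])[N-:4]1.CC(=O)O[CH:9]=[CH2:8]`

A carbonyl group stands next to N4, an acetoxy group stands on C9, and C7 and C8 are methylene ends in the reaction as drawn: `O=C1CC[N+:3](=[CH2:7])[N-:4]1.CC(=O)O[CH:9]=[CH2:8]>>CC(=O)O[C@@H:9]1[CH2:7][N:3]2CCC(=O)[N:4]2[CH2:8]1`. The step drawn here, read from left to right, is a 1,3-dipolar cycloaddition of an azomethine imine to an alkene.

What is each molecule? The azomethine imine is a five-membered ring of N3, N4, the carbonyl carbon and two methylene carbons; N3 carries the positive formal charge and the double bond to C7, which lies outside the ring, and N4 carries the negative formal charge. The alkene is vinyl acetate, with its double bond between C9 and C8.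

Which bonds change? Two bonds form: C7-C9 forms between the methylene end of the dipole and the oxygen-bearing carbon of the alkene, and N4-C8 forms between the anionic nitrogen and the terminal carbon. C7-N3 drops to a single bond. C9-C8 drops to a single bond.

What is new in the product? A new five-membered ring of N3, C7, C9, C8 and N4 shares both nitrogens with the old ring. C9 is now a stereocentre, and both nitrogens are neutral.

Electronic energies in the gas phase, barriers from the separated molecules; both levels on geometries from B3LYP-D3(BJ)/def2-SVP. From B3LYP-D3(BJ)/def2-SVP to B3LYP-D3(BJ)/def2-TZVP this step's barrier goes from 6.8 kcal/mol to 11.3 kcal/mol: by +4.5 kcal/mol. In its class, 339 steps computed alike, the same change comes to +4.9 kcal/mol in the median and to between +3.8 kcal/mol and +6.1 kcal/mol in eight of ten: this step lies inside that span. The B3LYP-D3(BJ)/def2-TZVP barrier of a next step computed alike is estimated from its B3LYP-D3(BJ)/def2-SVP barrier by adding the class's median, and 1.2 kcal/mol is the allowance: the sum lay that near in eight of ten or more of the steps counted. Before anything is added, this step's two barriers stand 4.5 kcal/mol apart; after the median is added the sum, 11.7 kcal/mol, stands 0.4 kcal/mol away, within the allowance. This step is one of the 339 steps counted.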